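`COC/[CH:8]=[CH:2]\[CH2:4][SiH3:3]`

Consider the molecule at the reactant end of the path, where every bond stands as drawn on the left of the scheme. Si3 carries three hydrogens and one carbon, the methylene carbon C4. C4 is joined to C2, and C2 is joined by a double bond to C8, which carries a hydrogen and a methoxymethyl group. The three carbons C4, C2 and C8 thus form an allyl unit with silicon at one end.

The step as drawn reads `COC/[CH:8]=[CH:2]\[CH2:4][SiH3:3]>>COC[C@H:8]([CH:2]=[CH2:4])[SiH3:3]`. The step drawn here, read from left to right, is a 1,3-silyl shift of an allylsilane.

On the right of the arrow, Si3 is attached to C8, and C4 is the terminal methylene carbon of a vinyl group. C8 now carries four different groups: a hydrogen, the silyl group, the vinyl group and the methoxymethyl group. The silyl group keeps its three hydrogens, and the methoxymethyl group is bonded in the same way on both sides.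

Comparing the two sides, one bond forms and one breaks: Si3-C8 is the new bond, and Si3-C4 is lost. The double bond of the carbon chain changes its place as well: C4-C2 rises to a double bond, and C2-C8 drops to a single bond. Silicon thus exchanges one end of the allyl unit for the other.

For all that comes next, the level is B3LYP-D3(BJ)/def2-SVP in the gas phase and the energies are given in electronic energy, unless something else is named; a barrier is counted from the minimum at the reactant end of the path. Bond orders are Wiberg bond orders in the IAO basis. The path has a single stage.

Where on that path does the transition state lie? The transition state lies at 50% of the stretch of the path in which the bonds change. At that point the atoms to look at are Si3, C4 and C8: 50% into the stretch of the path in which the bonds change, the electronic energy at B3LYP-D3(BJ)/def2-SVP in the gas phase stands at 51.0 kcal/mol above the minimum at the reactant end of the path; Si3-C8 is 2.33 Å long (bond order 0.26), Si3-C4 is 2.33 Å long (0.27).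

How high is the barrier for moving Si3 from C4 to C8? The calculation gives a barrier in electronic energy above the minimum at the reactant end of the path at B3LYP-D3(BJ)/def2-SVP in the gas phase that comes to 51.0 kcal/mol. Beside it stands a barrier in electronic energy above the minimum at the reactant end of the path at ωB97M-V/def2-TZVP//B3LYP-D3(BJ)/def2-SVP in the gas phase that comes to 48.7 kcal/mol.

How far have the changes at Si3, C4 and C8 come at the transition state? Judged by how far the bond changes have come at the transition state, 50% on average (under 40% early, over 60% late), the transition state is central; the per cent of the stretch says where it lies on the way, which is another measure.

Then look again at Si3-C8 and Si3-C4: 98% into the stretch of the path in which the bonds change, the electronic energy at B3LYP-D3(BJ)/def2-SVP in the gas phase stands at 22.0 kcal/mol above the minimum at the reactant end of the path; Si3-C8 is 1.99 Å long (bond order 0.80), Si3-C4 is 2.77 Å long (0.05).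

The point at 98% of that stretch is not the path's end: its energy stands 18.1 kcal/mol above the minimum at the product end of the path. The step as drawn carries a 3.9 kcal/mol reaction energy in electronic energy between the minima at the two ends of the path at B3LYP-D3(BJ)/def2-SVP in the gas phase.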